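`O=[S@:9]1[CH2:6][C:1](c2cccc(Cl)c2)=[CH:4][CH2:3][O:5]1`

Six atoms make up the ring in which the bonds change: S9, C6, C1, C4, C3 and O5, closing back on S9. S9 is a sulfur atom that bears an oxygen outside the ring, and it is bonded to the methylene carbon C6 on one side and to the ring oxygen O5 on the other. C1 carries the chlorophenyl group and is joined by a double bond to C4, and C3 is another methylene carbon that links C4 to O5. The reaction as drawn is `O=[S@:9]1[CH2:6][C:1](c2cccc(Cl)c2)=[CH:4][CH2:3][O:5]1>>O=[S:9]=[O:5].Clc1cccc([C:1](=[CH2:6])[CH:4]=[CH2:3])c1`. As drawn, from left to right, this step is a retro-hetero-Diels-Alder loss of sulfur dioxide from a sultine to a diene.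

Reading the two sides of the arrow against each other gives the bond changes. C6-S9 breaks and C3-O5 breaks, so the ring opens in two places and S9 leaves with O5 and its outer oxygen, as `O=[S:9]=[O:5]`. O5-S9 rises to a double bond. On the carbon side, the four atoms C6, C1, C4 and C3 stay bonded in a chain, which is `[CH2:3]=[CH:4][C:1](=[CH2:6])c1cccc(Cl)c1` once the chlorophenyl group on C1 is counted. C6-C1 rises to a double bond, C4-C3 rises to a double bond, and C1-C4 drops to a single bond.

Two conventions hold for all that comes next. Unless something else is named, an energy here is an electronic energy at B3LYP-D3(BJ)/def2-SVP in the gas phase, and a barrier is counted from the minimum at the reactant end of the path. The charges are IAO charges and the bond orders are of Wiberg's kind, in the IAO basis. The bonds to look at along the path are C6-S9 and C3-O5, the two that break. At 2% of the stretch of the path in which the bonds change the electronic energy at B3LYP-D3(BJ)/def2-SVP in the gas phase is 2.7 kcal/mol above the minimum at the reactant end of the path, with C6-S9 at 1.88 Å (bond order 0.80), C3-O5 at 1.46 Å (0.91).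

With C6-S9 and C3-O5 as the two bonds that break, where does the transition state lie? The transition state lies at 51% of the stretch of the path in which the bonds change.

How far have C6-S9, C3-O5 and the other bonds of the ring come at that transition state? Judged by how far the bond changes have come at the transition state, 58% on average (under 40% early, over 60% late), the transition state is central; the per cent of the stretch says where it lies on the way, which is another measure. Along the path the bonds change in one stage.

How high does the transition state stand above the ring with C6-S9 and C3-O5 still in place? The calculation gives a barrier of 18.9 kcal/mol in electronic energy above the minimum at the reactant end of the path at B3LYP-D3(BJ)/def2-SVP in the gas phase. Beside it stands a barrier of 23.4 kcal/mol in electronic energy above the minimum at the reactant end of the path at ωB97M-V/def2-TZVP//B3LYP-D3(BJ)/def2-SVP in the gas phase.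

On the product side of the transition state, C6-S9 and C3-O5 are again the bonds to read. At 74% of the stretch of the path in which the bonds change the electronic energy at B3LYP-D3(BJ)/def2-SVP in the gas phase is 15.5 kcal/mol above the minimum at the reactant end of the path, with C6-S9 at 2.41 Å (bond order 0.24), C3-O5 at 2.30 Å (0.14). At 74% of that stretch the path is not yet at its end: the energy there lies 5.9 kcal/mol above the minimum at the product end of the path. The step has a reaction energy of 9.6 kcal/mol in electronic energy between the minima at the two ends of the path at B3LYP-D3(BJ)/def2-SVP in the gas phase.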